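`CC(=O)O/[CH:9]=[CH:7]/[CH2:3][O:5][CH:8]=[CH2:1]`

A: Start with the groups. An acetoxy group sits on C9, C9 is double-bonded to C7, C7 carries the methylene carbon C3, and C3 is bonded to the ether oxygen O5, which also bears the vinyl group made of C8 and C1.

B: Draw the whole step.

A: As drawn it is `CC(=O)O/[CH:9]=[CH:7]/[CH2:3][O:5][CH:8]=[CH2:1]>>CC(=O)O[C@H:9]([CH2:1][CH:8]=[O:5])[CH:7]=[CH2:3]`.

B: So the reactant is an allyl vinyl ether with the acetoxy group on the allyl end?

A: Yes. C1 is the methylene end of the vinyl group, and C9 is the end of the allyl chain. Each of these two carbons is joined to O5 through a chain of atoms, and the two ends can reach each other across that chain.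

B: What does the product tell you?

A: C9 keeps the acetoxy group and is now bonded to C1 as well. C1 is a methylene carbon between C9 and C8, and C8 with O5 makes up an aldehyde group. C7 and C3 form a vinyl group on C9, and C9 is a stereocentre as drawn.

B: Which bonds have to change to get there?

A: C1-C9 forms and O5-C3 breaks. C8-O5 rises to a double bond, and C3-C7 rises to a double bond. C1-C8 drops to a single bond, and C7-C9 drops to a single bond. Reactant and product are isomers, so no atom enters or leaves.

B: Does the acetoxy group take part in any of that?

A: None of its own bonds change. It stands on C9, one of the reacting atoms, and goes along with it.

B: And the shape at the saddle point?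

A: The optimised transition state has C1, C8, O5, C3, C7 and C9 in a ring of six atoms, a chair.

B: How high does that saddle point stand?

A: No structure was relaxed in a solvent: each number there rests on single points at the gas-phase geometries and is set against the gas phase; energies are electronic, at B3LYP-D3(BJ)/def2-SVP, the barrier counted from the minimum at the reactant end of the path; 0.5 kcal/mol or less counts as about the same.

B: The calculation gives this step a barrier of 25.6 kcal/mol in the gas phase.

A: Acetonitrile lowers the barrier by 0.8 kcal/mol in the conductor-like model and lowers it by 0.8 kcal/mol in SMD.

B: Toluene lowers the barrier by 0.4 kcal/mol in the conductor-like model and lowers it by 0.7 kcal/mol in SMD: the first counts as about the same as in the gas phase.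

A: Acetonitrile and toluene leave the barrier about where the other does, 0.4 kcal/mol apart, both in the conductor-like model.

B: By charge is meant the IAO charge.

A: The labelled atoms are C1 and C8 of the vinyl group, the ether oxygen O5, and C3, C7 and C9 of the allyl chain; at them C1-C9 forms, O5-C3 breaks, C8-O5 and C3-C7 rise to double bonds, and C1-C8 and C7-C9 drop to single bonds.

B: At the transition state the labelled atoms bear 0.30 e more charge, signs aside, than at the reactant end of the path.

A: Take 100 steps computed alike whose labelled atoms bear over 0.10 e more charge, signs aside, at the transition state: acetonitrile in the conductor-like model lowers the barrier in 73 of them, leaves it about the same in 20 and raises it in 7; this step is among the 73 with the lower barrier; in SMD acetonitrile lowers this step's barrier.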